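Let us look at what is drawn. The reactant `C[CH:5]1[CH2:6][O:4][CH:8]1O` is a ring of four atoms: C5, C6, O4 and C8. C5 bears a methyl group, C6 is a plain methylene, O4 is the ring oxygen, and C8 bears a hydroxyl group and is bonded to both O4 and C5. The products are `C/[CH:5]=[CH:8]/O` and `[O:4]=[CH2:6]`. Setting the two drawings side by side, we see what has to change. C5-C6 breaks, and C8-O4 breaks. C8-C5 rises to a double bond, and C6-O4 rises to a double bond. All four reacting atoms are the ring atoms themselves, so the saddle point is a ring of four atoms too.

What would one say with the structures alone? The forecaster reasoned that a four-centre fragmentation of this kind should cost a great deal, since the new pi bonds could not overlap well in the ring geometry. It thought that the hydroxyl group on C8 could feed lone-pair density into C8 as C8-O4 stretches, and that O4 could take up the partner electrons as an incipient alkoxide. The forecaster judged that the methyl group would help C5 only a little, and that nothing would help C6. It therefore expected the carbon-oxygen ring bond to be the further stretched and the further changed of the two, with the carbon-carbon bond expected to remain largely intact. The forecaster also thought that the hydroxyl assistance should take something off the barrier.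

Now we turn to the saddle point. The calculation gives lengths of 1.75 Å for C5-C6 and 2.29 Å for C8-O4 at the transition state. On the carbon-carbon distance: the forecast of 1.85 Å for C5-C6 came out 0.10 Å too long, which counts as a hit. On the carbon-oxygen distance: the forecast of 2.15 Å for C8-O4 came out 0.14 Å too short, which counts as a hit.

Lengths of unlike bonds are awkward to set against each other, and we want a common scale. A word on terms: by bond order is meant the Wiberg bond order in the IAO basis, by charge the IAO charge, at B3LYP-D3(BJ)/def2-SVP on the data set's geometries. On that scale, C5-C6 stands at 34% of its change in bond order at the transition state, and C8-O4 stands at 72% of its change in bond order. On the two breaking bonds: the blind forecast that C8-O4 would be further along than C5-C6 at the transition state holds: at the transition state, C8-O4 is further along than C5-C6. What of the two bonds that stay? The calculation finds C8-C5 with a bond order of 1.16 at the transition state and C6-O4 with a bond order of 1.27. How evenly do the changes go? We get a synchronicity of 0.64 at the transition state.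

Where do the electrons of C8-O4 sit at this geometry? The charges give O4 with a charge of -0.65 e at the transition state and C8 with a charge of 0.27 e. For the other two ring atoms the calculation has C5 with a charge of -0.20 e and C6 with a charge of 0.08 e.

Which side does the saddle point look like? Averaged, the two breaking bonds have made 53% of their change in bond order on average, and the transition state is central.

Only now do we ask about heights. For the convention: energies are given in electronic energy at B3LYP-D3/TZVP in the gas phase, unless something else is named, and a barrier is counted from the reactant as the data set optimised it on its own. Bond orders and charges are ours, at B3LYP-D3(BJ)/def2-SVP on the geometries of the RGD1 data set; the energies are that set's own, at B3LYP-D3/TZVP; the set assigned the saddle point to this reaction with a trained classifier, and it reports no path followed from it at a DFT level. The calculation gives a barrier in electronic energy at B3LYP-D3/TZVP in the gas phase (above the reactant as the data set optimised it on its own) that comes to 54.0 kcal/mol. On the barrier: the blind forecast of 52.0 kcal/mol for the barrier in electronic energy at B3LYP-D3/TZVP in the gas phase (above the reactant as the data set optimised it on its own) came out 2.0 kcal/mol too low, which counts as a hit. How do the two sides compare? The calculation gives a reaction energy of 12.9 kcal/mol in electronic energy at B3LYP-D3/TZVP in the gas phase (between the molecules of the two sides, each as the data set optimised it on its own). For the way back, enol and formaldehyde closing to the ring, it gives a reverse barrier of 41.2 kcal/mol in electronic energy at B3LYP-D3/TZVP in the gas phase (above the separate products, each as the data set optimised it on its own).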